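`C[CH:3](C)[C:5](=[O:2])[CH:9]=[C:4]=N`

Student: What does one methyl group on the migrating carbon do to this shift, and where do I look for its mark?

Tutor: Begin with the bonds. C3-C4 forms and C3-C5 breaks, nothing else is made or lost as drawn. In the reactant of the methyl member, `C[CH:3](C)[C:5](=[O:2])[CH:9]=[C:4]=N`, the alkyl carbon C3 is bonded to the carbonyl carbon C5; in the product, `[H]/N=[C:4](\[CH:9]=[C:5]=[O:2])[CH:3](C)C`, it is bonded to C4, the carbon that carries the nitrogen. C9 sits between C5 and C4 on both sides. At the saddle point four of the labelled atoms, C3, C4, C9 and C5, form a ring, and O2 stands outside it.

Now the one change. In the hydrogen member, `C[CH2:3][C:5](=[O:2])[CH:9]=[C:4]=N`, C3 carries a hydrogen at the place where the methyl member has a methyl group. The varied group therefore sits directly on the atom that gives up one bond and takes on another. Two questions are open. How high is each barrier? And what does C3 look like at each transition state?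

For the energies a convention is needed: barriers are counted from the reactant as the data set optimised it on its own; unless something else is named they are given in electronic energy, in the gas phase, at B3LYP-D3/TZVP. The energies are the RGD1 data set's own, at B3LYP-D3/TZVP; the set assigned each saddle point to its reaction with a trained classifier and reports no path followed from any of them at a DFT level; bond orders and charges are ours, at B3LYP-D3(BJ)/def2-SVP on the data set's geometries. With that in place, the two saddle points can be compared: from the hydrogen member to the methyl member the barrier in electronic energy at B3LYP-D3/TZVP in the gas phase (above the reactant as the data set optimised it on its own) goes up by 1.4 kcal/mol, from 62.4 kcal/mol to 63.8 kcal/mol.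

Next, the transition states themselves. A word on terms: by bond order is meant the Wiberg bond order in the IAO basis, by charge the IAO charge, at B3LYP-D3(BJ)/def2-SVP on the data set's geometries. The group stands on C3. The bonds to ask about are C3-C4 and C3-C5, along with the ring carbons they involve, and the calculation finds that the two members are about the same in the share of its change in bond order that C3-C4 has made, the share of its change in bond order that C3-C5 has made, the charge on C5 and the charge on C4, all at the transition state. As for where each saddle point lies between its two sides, the transition state is central in both members.

What about C3 itself, the atom that bears the varied group? Here the two members part: the charge on C3 at the transition state of the hydrogen member, -0.37 e, is more negative than that at the transition state of the methyl member, -0.21 e.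

Last, the product side. Each product is a single molecule with the same skeleton apart from the group on C3, and the reaction energy in electronic energy at B3LYP-D3/TZVP in the gas phase (between the molecules of the two sides, each as the data set optimised it on its own) for the hydrogen member, -1.5 kcal/mol, and that for the methyl member, -1.1 kcal/mol, are about the same.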